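`C=C[C:3]#[N+:6][O-:7].COB(OC)[C:2]#[CH:9]`

You asked: what happens to the barrier of this ring closure when the group on C3 of the nitrile oxide is swapped?

Let us start with the drawing, and take the vinyl member as our model: `C=C[C:3]#[N+:6][O-:7].COB(OC)[C:2]#[CH:9]>>C=C[c:3]1[n:6][o:7][cH:9][c:2]1B(OC)OC`. Look at the left side. One molecule is `COB(OC)[C:2]#[CH:9]`, an alkyne with a hydrogen on C9 and a boron atom on C2, and that boron atom carries two methoxy groups. The other is `C=C[C:3]#[N+:6][O-:7]`, a run of three atoms, C3, N6 and O7, with a positive formal charge on N6 and a negative one on O7. The vinyl group sits directly on C3, one of the atoms that must bond. The boron group sits directly on C2, the atom that C3 will meet. C9 carries a hydrogen and O7 carries no group at all.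

Now walk to the right side, `C=C[c:3]1[n:6][o:7][cH:9][c:2]1B(OC)OC`. Two bonds form, C3-C2 and O7-C9, in the same step. C3, N6, O7, C9 and C2 now make up a ring of five atoms. Trace that ring with a finger and you pass from O7 to N6, on to C3, on to C2, on to C9 and back to O7. The group from C3 and the boron group end up on neighbouring ring atoms. C3-N6 and C2-C9, both triple bonds on the left, are ring bonds on the right.

What differs from member to member? The alkyne is the same in all four, and so is the run of C3, N6 and O7. Only the group on C3 changes. Beside the vinyl compound there are `[O-:7][N+:6]#[C:3]Br` in the bromo member, `[O-:7][N+:6]#[C:3]C(F)(F)F` in the trifluoromethyl member and `C[C:3]#[N+:6][O-:7]` in the methyl member. Sort them by the atom that touches C3. In the bromo member that atom is a bromine. In the other three it is a carbon, and here the drawing splits them again. The vinyl carbon carries a double bond to a further carbon. The trifluoromethyl carbon carries three fluorine atoms, and the methyl carbon carries three hydrogens. In every member the reacting atoms form a ring of five atoms at the transition state, and the group that varies stays outside that ring, attached to C3.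

Before any number, think about what the swap should do. The forecaster reasoned that bending the linear run of atoms toward the ring would cost energy and that the frontier orbitals of the two partners would count as well. The forecaster argued that a vinyl group would conjugate with the triple bond and lose part of that on bending, so vinyl should give the highest barrier. The forecaster judged that methyl would be the plain reference case, with a barrier under that of vinyl. It reasoned that trifluoromethyl would pull electron density from C3 and make the bending cheap, so this group should give the lowest barrier. Bromo was expected to lie slightly above trifluoromethyl, since its pull should be weaker and a lone pair could feed back into the triple bond. The full expected order, from the lowest barrier up, would be trifluoromethyl, bromo, methyl, vinyl.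

For the comparison, energies are given in electronic energy at ωB97M-V/def2-TZVP//B3LYP-D3(BJ)/def2-SVP in the gas phase and a barrier is counted from the separated molecules, unless something else is named. The blind forecast that the barriers would rise in the order the trifluoromethyl member, the bromo member, the methyl member and the vinyl member does not hold: in rising order of the barrier in electronic energy above the separated molecules at ωB97M-V/def2-TZVP//B3LYP-D3(BJ)/def2-SVP in the gas phase: the bromo member, 9.2 kcal/mol; the trifluoromethyl member, 10.3 kcal/mol; the methyl member, 11.9 kcal/mol, and the vinyl member, 12.8 kcal/mol, about the same. The computed barriers span a range of 3.6 kcal/mol between the lowest and the highest value of the barrier in electronic energy above the separated molecules at ωB97M-V/def2-TZVP//B3LYP-D3(BJ)/def2-SVP in the gas phase in the series.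

Which quantity changes along with these barriers from member to member? Try the reaction energy, taken for each member between its two sides. In the calculation, in rising order of the reaction energy in electronic energy between the separate, relaxed molecules of the two sides at ωB97M-V/def2-TZVP//B3LYP-D3(BJ)/def2-SVP in the gas phase: the bromo member, -88.0 kcal/mol, and the trifluoromethyl member, -87.2 kcal/mol, about the same; the methyl member, -80.8 kcal/mol; the vinyl member, -79.6 kcal/mol. Does the reaction energy go along with the barrier here? Among the four members, in every pair that differs in both, the lower barrier in electronic energy above the separated molecules at ωB97M-V/def2-TZVP//B3LYP-D3(BJ)/def2-SVP in the gas phase goes with the lower reaction energy between the separate, relaxed molecules of the two sides; in one further pair the barrier differs though the reaction energy does not.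

Now to the transition states themselves. Bond orders are Wiberg bond orders in the IAO basis, at B3LYP-D3(BJ)/def2-SVP. The transition state is early in all four members. Take the members in turn, starting from the two new bonds of the vinyl member. On average the two forming bonds stand at 21% of their change in bond order at the transition state of the vinyl member, and at the transition state of the vinyl member, C3-C2 and O7-C9 are about equally far along. The bromo member comes next: on average the two forming bonds stand at 18% of their change in bond order at the transition state of the bromo member, and O7-C9 and C3-C2 are about equally far along at the transition state of the bromo member. Bond by bond, C3-C2 stands at 20% of its change in bond order at the transition state of the trifluoromethyl member, and O7-C9 stands at 18% of its change in bond order. On average the two forming bonds stand at 19% of their change in bond order. For the methyl group, O7-C9 and C3-C2 are about equally far along at the transition state of the methyl member, and on average the two forming bonds stand at 21% of their change in bond order at the transition state of the methyl member.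

And how evenly do the two new bonds grow in each member? The optimised structures give a synchronicity of 0.96 at the transition state of the vinyl member and a synchronicity of 0.99 at the transition state of the bromo member. Beside these stand a synchronicity of 0.93 at the transition state of the trifluoromethyl member and a synchronicity of 0.99 at the transition state of the methyl member.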